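Start with the five-membered ring of `C[C:4]1=[C:1](C2OCCO2)[C:9](=[O:3])[C:10](=[O:5])[O:7]1`, and read it atom by atom with me. What sits on C10? A carbonyl oxygen, O5, and C10 has the ring oxygen O7 on one side and C9 on the other. C9 carries a carbonyl oxygen of its own, O3. Next to C9 stands C1, which bears a dioxolane ring. Next to O7 stands C4, which bears a methyl group, and C4 and C1 share the ring's double bond.

Now put both sides of the step in front of you: `C[C:4]1=[C:1](C2OCCO2)[C:9](=[O:3])[C:10](=[O:5])[O:7]1>>C[C:4]([C:1](C1OCCO1)=[C:9]=[O:3])=[O:7].[C-:10]#[O+:5]`. What has to go? Two bonds break, O7-C10 and C10-C9, and C10 leaves with O5 as carbon monoxide. What happens to the atoms left behind? You can read that off the drawing as well: O7-C4 rises to a double bond, C9-C1 rises to a double bond, and C1-C4 drops to a single bond, while in the departing carbon monoxide C10-O5 rises to a triple bond. As drawn, from left to right, this step is a loss of carbon monoxide from a furan-2,3-dione to an alpha-oxoketene.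

So when you say "the barrier" of this step, what number do you mean? How high is it, and how far does that number move when the structures stay put and the method changes? You need a convention before you quote anything. For this case, the level is ωB97M-V/def2-TZVP//B3LYP-D3(BJ)/def2-SVP in the gas phase and the energies are given in electronic energy, unless something else is named; a barrier is counted from the reactant at its lowest located minimum. On that convention, the saddle point stands at a barrier in electronic energy above the reactant at its lowest located minimum at ωB97M-V/def2-TZVP//B3LYP-D3(BJ)/def2-SVP in the gas phase that comes to 30.2 kcal/mol.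

Is that the only figure you can quote for this saddle point? Look at the same structures under the other methods. Keeping the structures of the saddle point and of the minima on both sides as B3LYP-D3(BJ)/def2-SVP gave them, the barrier in electronic energy above the reactant at its lowest located minimum in the gas phase is 29.9 kcal/mol at B3LYP-D3(BJ)/def2-SVP, 27.0 kcal/mol at B3LYP-D3(BJ)/def2-TZVP, 31.3 kcal/mol at M06-2X/6-31G(d) and 30.2 kcal/mol at ωB97M-V/def2-TZVP.

Now take the shifts one at a time, each against the method that supplied the structures. Set against B3LYP-D3(BJ)/def2-SVP, B3LYP-D3(BJ)/def2-TZVP//B3LYP-D3(BJ)/def2-SVP lowers the barrier, counted from the reactant at its lowest located minimum, by 2.8 kcal/mol, both in electronic energy in the gas phase. On the same comparison, set against B3LYP-D3(BJ)/def2-SVP, M06-2X/6-31G(d)//B3LYP-D3(BJ)/def2-SVP raises the barrier, counted from the reactant at its lowest located minimum, by 1.4 kcal/mol, both in electronic energy in the gas phase.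

And where does the step lead, once carbon monoxide has gone? The step has a reaction energy of 12.1 kcal/mol in electronic energy between the minima at the two ends of the path at ωB97M-V/def2-TZVP//B3LYP-D3(BJ)/def2-SVP in the gas phase. It also has a reaction energy of 18.1 kcal/mol in electronic energy between the minima at the two ends of the path at B3LYP-D3(BJ)/def2-SVP in the gas phase.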